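On the pyridine ring of `C[Si](C)(C)Cc1cc[c:3]([N:9]=[N+:5]=[N-:6])[n:7]c1`, C3 carries the azide group through N9, and N7, the ring nitrogen, stands right beside C3. N7 has no group of its own: it is bonded to C3 and to a ring carbon that bears one hydrogen. The other neighbour of C3 in the ring is also a carbon with one hydrogen. The azide is a chain of three nitrogens: N9 on the ring, N5 in the middle with a formal plus charge, and N6 at the free end with a formal minus charge. The molecule as a whole is neutral. The one other group is the trimethylsilylmethyl group, a methylene joined to a silicon that holds three methyl groups. Its methylene sits on the ring carbon opposite C3, and one ring carbon with a single hydrogen separates that position from N7.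

The free end of the azide bonds to the ring nitrogen: N7-N6 forms. No bond breaks and no atom comes or goes, so the product `C[Si](C)(C)Cc1cc[c:3]2[n:9][n:5][n:6][n:7]2c1` is an isomer of the starting azide. C3, N9, N5, N6 and N7 now make up a five-membered ring, a tetrazole, with four nitrogens and one carbon. C3-N9 and N5-N6 stay in place as links of that ring. The new ring shares C3 and N7 with the six-membered ring, which stays in the product. N7 now has three ring bonds, to C3, to N6 and to the ring carbon with one hydrogen, and the drawing of the product carries no formal charges. The trimethylsilylmethyl group stays on the same carbon of the six-membered ring, opposite C3, with its methylene and silicon as they were.

This reaction's class has a card, which rests on 53 reactions of our own computing; each is, as drawn, an azide-tetrazole ring closure, and has a path that joins its two ends; all of them start from a 2-azidopyridine with a group at position 5. Energies are electronic energies at ωB97M-V/def2-TZVP//B3LYP-D3(BJ)/def2-SVP in the gas phase; a barrier counts from the minimum at the reactant end of the path. On the card the middle eight tenths of the barriers run from 19.9 kcal/mol to 20.5 kcal/mol, around a median of 20.2 kcal/mol. As an estimate for a member left out, the median of the others has a mean absolute error of 0.2 kcal/mol; for 100% of the members it lies within two kcal/mol. Made without this reaction, the estimate is 20.2 kcal/mol. Its calculated barrier is 19.9 kcal/mol. That lies at the lower edge of the span of the card's middle eight tenths. At 0.3 kcal/mol too high, the estimate's miss is about as large as the card's mean error of 0.2 kcal/mol. At the saddle point, N7-N6 measures 1.97 Å to 1.98 Å in eight of ten of the card's reactions, 1.98 Å by the card's estimate and 1.98 Å in the calculation. As judged by how far its bonds have changed, the saddle point is early.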